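How close can a forecast made from the bare structures come to the calculation on this step?

Let us go through it slowly, beginning with what the forecaster had in front of it. It could see the structures, the bonds that change, the level of theory, the medium and the question asked. Every number of the calculation stayed hidden from it. You can look at the same drawing: `C[C:4](=[O:8])[CH:9]=[C:6]=[O:3].C[C:10](c1ccoc1)=[O:1]>>C[C:4]1=[CH:9][C:6](=[O:3])[O:1][C@@:10](C)(c2ccoc2)[O:8]1`. As drawn, from left to right, this step is a [4+2] cycloaddition of an alpha-oxoketene with a carbonyl compound to a 1,3-dioxin-4-one. Partner A is `C[C:4](=[O:8])[CH:9]=[C:6]=[O:3]`, which bears O3, C4, C6, O8 and C9, and partner B is `C[C:10](=[O:1])c1ccoc1`, which bears O1 and C10.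

Read the drawing with me. Two bonds form, O8-C10 and C6-O1. The product carries a six-membered ring. C10 ends up bearing the methyl group, the furan ring and two oxygens. C4-C9 rises to a double bond. O8-C4 drops to a single bond, C9-C6 drops to a single bond, and C10-O1 drops to a single bond.

Now follow the reasoning of the forecaster. The forecaster thought that the ketene carbon C6 was strongly electrophilic. A lone pair of O1 should therefore attack it, and that contact should lead. The forecaster argued that the ketone carbon C10 was only modestly electrophilic, because a methyl group and a donating furyl ring flanked it. O8-C10 should therefore lag and stay long. It thought that the ketone would be a less reactive partner than an aldehyde, and it reasoned that the furyl group would dampen C10 further. Both points should tell on the barrier. The forecaster pictured one bond far along and the other barely begun, and it concluded that the two would average to a central transition state.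

We now leave the forecast and turn to the calculation, taking one question at a time. We begin with the two partners on their own. The orbital levels on one side are the HOMO of partner A at -7.1 eV at B3LYP-D3(BJ)/def2-SVP and the LUMO of partner A at -1.7 eV at B3LYP-D3(BJ)/def2-SVP. The other side has the HOMO of partner B at -6.8 eV at B3LYP-D3(BJ)/def2-SVP and the LUMO of partner B at -1.3 eV at B3LYP-D3(BJ)/def2-SVP. The gap from the HOMO of partner A to the LUMO of partner B at B3LYP-D3(BJ)/def2-SVP, 5.8 eV, is larger than the gap from the HOMO of partner B to the LUMO of partner A at B3LYP-D3(BJ)/def2-SVP, 5.1 eV.

Energies come next, and they need their convention. What follows is free energy (harmonic, 1 atm) at ωB97M-V/def2-TZVP on geometries from B3LYP-D3(BJ)/def2-SVP in the gas phase wherever nothing else is named, with each barrier counted from the complex of the two partners. The calculation gives a 14.8 kcal/mol barrier in free energy (harmonic, 1 atm) above the complex of the two partners at ωB97M-V/def2-TZVP//B3LYP-D3(BJ)/def2-SVP in the gas phase. The blind forecast of 17.0 kcal/mol for the barrier in free energy (harmonic, 1 atm) above the complex of the two partners at ωB97M-V/def2-TZVP//B3LYP-D3(BJ)/def2-SVP in the gas phase lies 2.2 kcal/mol over the calculated value. The path then ends with a reaction energy of -10.1 kcal/mol in free energy (harmonic, 1 atm) between the minima at the two ends of the path at ωB97M-V/def2-TZVP//B3LYP-D3(BJ)/def2-SVP in the gas phase.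

Let us look inside the saddle point. The optimised structure has O8-C10 at 2.29 Å at the transition state. The forecast of 2.30 Å for O8-C10 is 0.01 Å longer than the calculated value and counts as a hit. The other new contact stands at C6-O1 at 1.88 Å. The forecast of 1.85 Å for C6-O1 is 0.03 Å shorter than the calculated value and counts as a hit. For scale, the path ends with O8-C10 at 1.45 Å at the product end of the path and C6-O1 at 1.38 Å.

Lengths are one measure, and electrons give us another. Charges are IAO charges and bond orders are Wiberg bond orders in the IAO basis, at B3LYP-D3(BJ)/def2-SVP. At the ketene carbon we find C6 with a charge of 0.51 e at the reactant end of the path and C6 with a charge of 0.48 e at the transition state. The oxygen that attaches to it has O1 with a charge of -0.43 e at the reactant end of the path and O1 with a charge of -0.38 e at the transition state. The ketone carbon has C10 with a charge of 0.38 e at the reactant end of the path and C10 with a charge of 0.42 e at the transition state. Its new neighbour has O8 with a charge of -0.47 e at the reactant end of the path and O8 with a charge of -0.47 e at the transition state.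

Now the bonds around the ring. The old framework stands with C4-C9 with a bond order of 1.20, O8-C4 with a bond order of 1.64 and C9-C6 with a bond order of 1.44. Beside these come C10-O1 with a bond order of 1.56 and C6-O3 with a bond order of 1.97. The new bonds have O8-C10 with a bond order of 0.12 and C6-O1 with a bond order of 0.35. O8-C10 has covered 13% of the way to its product bond order. C6-O1 has covered 35% of the way to its product bond order. The two forming bonds have made 24% of their change in bond order on average. As for where the saddle point stands on the path, the blind forecast that the transition state would be central does not hold: the transition state is early.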